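Read from `C/[N+:5]([CH2-:9])=[CH:1]/C#N.CS(=O)(=O)/[CH:2]=[CH:8]/C>>CS(=O)(=O)[C@H:2]1[C@@H:1](C#N)[N:5](C)[CH2:9][C@@H:8]1C`, two bonds have to be made, C1-C2 and C9-C8, and no bond has to be broken outright. The step drawn here, read from left to right, is a 1,3-dipolar cycloaddition of an azomethine ylide to an alkene. The ylide carries its three reacting atoms in a row: C9, N5 and C1. C9 is a methylene end with a formal negative charge, and it is bonded to N5, which has a formal positive charge. N5 also bears a methyl group and stands in a double bond to C1. C1 bears one hydrogen and a cyano group, and that cyano group is drawn cis to C9 across the double bond. The alkene is a vinyl sulfone drawn with the E configuration. Its carbon C2 bears one hydrogen and a methylsulfonyl group; its carbon C8 bears one hydrogen and a methyl group. The drawing pairs the two ends of the ylide with the two alkene carbons in a definite way: the cyano-bearing carbon becomes bonded to the sulfonyl-bearing carbon, and the methylene end to the methyl-bearing carbon. C2-C8 drops to a single bond. The double bond between N5 and C1 is gone from the product, where N5 has three single bonds and no formal charge. The product is a five-membered ring of C1, C2, C8, C9 and N5, a pyrrolidine, with stereocentres at C1, C2 and C8, each specified in the drawing. The transition state computed for this step has the exo shape. Both barriers are electronic energies in the gas phase, counted from the complex of the two partners, on geometries from B3LYP-D3(BJ)/def2-SVP. Counted from the separated molecules this step's barrier at B3LYP-D3(BJ)/def2-SVP is negative, -1.6 kcal/mol: the two first bind to a complex 16.1 kcal/mol below them, and the saddle point still lies below where they started; so the barriers here count from that complex. Keep basis-set superposition in mind: with a double-zeta basis, partners that sit close use each other's basis functions, so the complex and the saddle point both come out a few kcal/mol too low relative to the separated molecules. Between B3LYP-D3(BJ)/def2-SVP and ωB97M-V/def2-TZVP this step's barrier moves by +0.7 kcal/mol: from 14.5 kcal/mol to 15.2 kcal/mol. That move has a median of +1.5 kcal/mol in its class (308 steps computed alike) and runs from +0.4 kcal/mol to +2.5 kcal/mol in eight of ten: this step lies inside that span. What to allow for on a next step of this class computed alike: 1.1 kcal/mol around the barrier at B3LYP-D3(BJ)/def2-SVP with the class's median added, as in eight of ten or more of these steps. For this step the sum is 16.0 kcal/mol and the barrier at ωB97M-V/def2-TZVP 15.2 kcal/mol: 0.8 kcal/mol apart, within the allowance; without the median added the miss is 0.7 kcal/mol; this step is itself among the 308 steps counted.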